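`COC/[CH:3]=[CH:2]/[CH2:5][B:9](C)C`

Start with what the drawing shows. C5 is a methylene joined to boron, and boron carries two methyl groups. C2 is the next carbon along, double-bonded to C3, and C3 bears the methoxymethyl group. The step as drawn is `COC/[CH:3]=[CH:2]/[CH2:5][B:9](C)C>>COC[C@H:3]([CH:2]=[CH2:5])[B:9](C)C`.

As drawn, from left to right, this step is a 1,3-borotropic shift of an allylboron compound.

On paper, B9-C3 forms and B9-C5 breaks. C2-C3 drops to a single bond and C5-C2 rises to a double bond, which leaves a terminal alkene next to C3.

The forecaster pictured a concerted shift through a four-centre arrangement. It reasoned that the empty orbital on boron should start bonding to C3 while the bond to C5 loosens. It thought the vacant orbital and the open approach past the two methyl groups should make the shift easy. The forecaster expected the methoxymethyl group to raise the barrier slightly. The new bond would form at a secondary carbon, which should add to the cost.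

The forecaster judged the internal trans alkene of the reactant more stable than the terminal alkene of the product. It expected a stronger carbon-boron bond at the secondary carbon to pull the other way, but that premise is mistaken, as such a bond is usually weaker at a secondary carbon than at a primary one. The forecaster concluded that the alkene effect should dominate slightly and leave the step mildly uphill.

Now for real energies. What follows is electronic energy at ωB97M-V/def2-TZVP on geometries from B3LYP-D3(BJ)/def2-SVP in the gas phase wherever nothing else is named, with each barrier counted from the reactant at its lowest located minimum. For the boron shift, the calculation gives a barrier of 12.7 kcal/mol in electronic energy above the reactant at its lowest located minimum at ωB97M-V/def2-TZVP//B3LYP-D3(BJ)/def2-SVP in the gas phase.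

The blind forecast of 17.0 kcal/mol for the barrier in electronic energy above the reactant at its lowest located minimum at ωB97M-V/def2-TZVP//B3LYP-D3(BJ)/def2-SVP in the gas phase came out 4.3 kcal/mol too high.

The path also has a starting point of its own, and from there the count comes to a barrier of 12.2 kcal/mol in electronic energy above the minimum at the reactant end of the path at ωB97M-V/def2-TZVP//B3LYP-D3(BJ)/def2-SVP in the gas phase.

Next, keep the geometries and change the method. With the saddle point and the minima on both sides kept as optimised at B3LYP-D3(BJ)/def2-SVP, the barrier in electronic energy above the reactant at its lowest located minimum in the gas phase comes to 14.7 kcal/mol at B3LYP-D3(BJ)/def2-SVP, 16.9 kcal/mol at B3LYP/6-31G(d), 9.3 kcal/mol at PBE0-D3(BJ)/def2-SVP, 13.5 kcal/mol at ωB97X-D/def2-TZVP and 12.7 kcal/mol at ωB97M-V/def2-TZVP. Take the shifts one at a time. Going from B3LYP-D3(BJ)/def2-SVP to B3LYP/6-31G(d)//B3LYP-D3(BJ)/def2-SVP, in electronic energy in the gas phase, raises the barrier, counted from the reactant at its lowest located minimum, by 2.2 kcal/mol. Next, going from B3LYP-D3(BJ)/def2-SVP to PBE0-D3(BJ)/def2-SVP//B3LYP-D3(BJ)/def2-SVP, in electronic energy in the gas phase, lowers the barrier, counted from the reactant at its lowest located minimum, by 5.4 kcal/mol. Then, going from B3LYP-D3(BJ)/def2-SVP to ωB97X-D/def2-TZVP//B3LYP-D3(BJ)/def2-SVP, in electronic energy in the gas phase, lowers the barrier, counted from the reactant at its lowest located minimum, by 1.2 kcal/mol.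

Solvent comes last. Going from the gas phase to a conductor-like polarizable continuum model of acetonitrile at B3LYP-D3(BJ)/def2-SVP, in electronic energy, moves the barrier, counted from the reactant at its lowest located minimum, by 0.4 kcal/mol, which counts as about the same. Next, going from the gas phase to the SMD (solvation model based on density) continuum model of acetonitrile at B3LYP-D3(BJ)/def2-SVP, in electronic energy, moves the barrier, counted from the reactant at its lowest located minimum, by 0.5 kcal/mol, which counts as about the same. Then, going from the gas phase to a conductor-like polarizable continuum model of toluene at B3LYP-D3(BJ)/def2-SVP, in electronic energy, moves the barrier, counted from the reactant at its lowest located minimum, by 0.2 kcal/mol, which counts as about the same. Finally, going from the gas phase to the SMD (solvation model based on density) continuum model of toluene at B3LYP-D3(BJ)/def2-SVP, in electronic energy, moves the barrier, counted from the reactant at its lowest located minimum, by 0.0 kcal/mol, which counts as about the same.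

That leaves where the step leads. The path ends with a 3.1 kcal/mol reaction energy in electronic energy between the minima at the two ends of the path at ωB97M-V/def2-TZVP//B3LYP-D3(BJ)/def2-SVP in the gas phase. The calculation also shows a 3.2 kcal/mol reaction energy in electronic energy between the minima at the two ends of the path at B3LYP-D3(BJ)/def2-SVP in the gas phase. The two molecules give a 0.5 kcal/mol reaction energy in electronic energy between the separate, relaxed molecules of the two sides at ωB97M-V/def2-TZVP//B3LYP-D3(BJ)/def2-SVP in the gas phase.

The blind forecast of 2.0 kcal/mol for the reaction energy in electronic energy between the separate, relaxed molecules of the two sides at ωB97M-V/def2-TZVP//B3LYP-D3(BJ)/def2-SVP in the gas phase came out 1.5 kcal/mol too high, which counts as a hit.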